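The case to consider is `CC(=O)[N-:9][N+:3](C)=[CH2:1].Fc1cccc([C:6]#[CH:4])c1>>CC(=O)[N:9]1[N:3](C)[CH2:1][CH:4]=[C:6]1c1cccc(F)c1`. On the left, N9 carries a formal negative charge and an acetyl group, and N3, its neighbour, carries a formal positive charge and a methyl group. C1 is a methylene end, drawn double-bonded to N3. In the alkyne, C4 is the terminal carbon and still bears its hydrogen, whereas C6 bears the aryl ring, with fluorine meta to the alkyne on that ring. Two bonds form, C1-C4 and N9-C6. The product therefore holds a five-membered ring of N9, N3, C1, C4 and C6. C1-N3 drops to a single bond, and C4-C6, drawn triple on the left, is drawn double on the right, with the acetyl group on N9 and the aryl ring on C6 both still in place.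

The step drawn here, read from left to right, is a 1,3-dipolar cycloaddition of an azomethine imine to an alkyne.

The saddle point and the minima on both sides were optimised at B3LYP-D3(BJ)/def2-SVP in the gas phase, and every other level named below is a single point on those geometries. What barrier does this saddle point carry at the level of its own geometry? What do the other levels give on the same structures, and how far does each of their barriers lie from that first one?

For all that comes next, energies are given in electronic energy at B3LYP-D3(BJ)/def2-SVP in the gas phase and a barrier is counted from the separated molecules, unless something else is named. The reference for this step is a 5.6 kcal/mol barrier at B3LYP-D3(BJ)/def2-SVP in the gas phase, in electronic energy, above the separated molecules. A single point on the optimised structures yields a 14.4 kcal/mol barrier at B3LYP/6-31G(d)//B3LYP-D3(BJ)/def2-SVP in the gas phase, in electronic energy, above the separated molecules. The next single point comes to a 9.1 kcal/mol barrier at B3LYP-D3(BJ)/def2-TZVP//B3LYP-D3(BJ)/def2-SVP in the gas phase, in electronic energy, above the separated molecules. The last level in this set arrives at a 10.6 kcal/mol barrier at M06-2X/6-311+G(d,p)//B3LYP-D3(BJ)/def2-SVP in the gas phase, in electronic energy, above the separated molecules.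

Now the reaction energies, taken from the two reactants to `CC(=O)N1C(c2cccc(F)c2)=CCN1C`. The level of the geometry itself has a -62.8 kcal/mol reaction energy at B3LYP-D3(BJ)/def2-SVP in the gas phase, in electronic energy, between the separate, relaxed molecules of the two sides. The single points on the same minima bring a -53.6 kcal/mol reaction energy at B3LYP/6-31G(d)//B3LYP-D3(BJ)/def2-SVP in the gas phase, in electronic energy, between the separate, relaxed molecules of the two sides. Next in the series stands a -54.2 kcal/mol reaction energy at B3LYP-D3(BJ)/def2-TZVP//B3LYP-D3(BJ)/def2-SVP in the gas phase, in electronic energy, between the separate, relaxed molecules of the two sides. The series closes with a -60.4 kcal/mol reaction energy at M06-2X/6-311+G(d,p)//B3LYP-D3(BJ)/def2-SVP in the gas phase, in electronic energy, between the separate, relaxed molecules of the two sides.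

How far, then, does each barrier lie from the reference? With B3LYP-D3(BJ)/def2-SVP as the reference, B3LYP/6-31G(d)//B3LYP-D3(BJ)/def2-SVP gives a barrier, counted from the separated molecules, that is 8.8 kcal/mol higher, in electronic energy in the gas phase. Likewise, with B3LYP-D3(BJ)/def2-SVP as the reference, B3LYP-D3(BJ)/def2-TZVP//B3LYP-D3(BJ)/def2-SVP gives a barrier, counted from the separated molecules, that is 3.5 kcal/mol higher, in electronic energy in the gas phase. For the remaining level of the series, with B3LYP-D3(BJ)/def2-SVP as the reference, M06-2X/6-311+G(d,p)//B3LYP-D3(BJ)/def2-SVP gives a barrier, counted from the separated molecules, that is 5.0 kcal/mol higher, in electronic energy in the gas phase.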